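`C[C:2](C)(/[CH:6]=[CH:5]/C(=O)C(F)(F)F)[O:7][C:8](C(F)(F)F)=[NH:3]`

Notes for later: one step, one saddle point, several levels.

C2 carries two methyl groups and O7, and its other neighbour C6 is one end of the double bond C6-C5. C8, the second neighbour of O7, has a trifluoromethyl group and a double bond to N3, which holds one hydrogen. C5 holds a hydrogen and a carbonyl group with another trifluoromethyl group on it. The step as drawn: `C[C:2](C)(/[CH:6]=[CH:5]/C(=O)C(F)(F)F)[O:7][C:8](C(F)(F)F)=[NH:3]>>C[C:2](C)=[CH:6][C@H:5](C(=O)C(F)(F)F)[NH:3][C:8](C(F)(F)F)=[O:7]`

The step drawn here, read from left to right, is a [3,3]-sigmatropic rearrangement of an allylic imidate to an amide (the Overman type).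

Reading the two sides: N3-C5 forms and O7-C2 breaks. C8-O7 rises to a double bond and N3-C8 drops to a single bond. C2-C6 rises to a double bond and C6-C5 drops to a single bond. The trifluoromethyl group on C8 and the carbonyl group on C5 stay on their atoms. At the saddle point the reacting atoms form a ring of six atoms, in the chair shape, laid out roughly as in the chair form of cyclohexane.

The saddle point and the minima on both sides were optimised at B3LYP-D3(BJ)/def2-SVP in the gas phase, and every other level is a single point on those geometries. How high is the barrier at the level of the optimisation? What does each other level give for it, and for the reaction energy? How far does each barrier stand from the value at the level of the optimisation?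

A convention for all that comes: energies are given in electronic energy at B3LYP-D3(BJ)/def2-SVP in the gas phase and a barrier is counted from the reactant at its lowest located minimum, unless something else is named.

The calculation gives a barrier that comes to 28.0 kcal/mol in electronic energy above the reactant at its lowest located minimum at B3LYP-D3(BJ)/def2-SVP in the gas phase. Keeping the functional and taking a second basis set on those geometries yields a barrier that comes to 28.6 kcal/mol in electronic energy above the reactant at its lowest located minimum at B3LYP-D3(BJ)/def2-TZVP//B3LYP-D3(BJ)/def2-SVP in the gas phase. A second functional, on the original basis set, yields a barrier that comes to 32.6 kcal/mol in electronic energy above the reactant at its lowest located minimum at PBE0-D3(BJ)/def2-SVP//B3LYP-D3(BJ)/def2-SVP in the gas phase. A third functional, also on the original basis set, yields a barrier that comes to 35.9 kcal/mol in electronic energy above the reactant at its lowest located minimum at ωB97X-D/def2-SVP//B3LYP-D3(BJ)/def2-SVP in the gas phase. That third functional with the second basis set has a barrier that comes to 36.1 kcal/mol in electronic energy above the reactant at its lowest located minimum at ωB97X-D/def2-TZVP//B3LYP-D3(BJ)/def2-SVP in the gas phase.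

Now the product end of the path. The level of the optimisation has a reaction energy that comes to -17.9 kcal/mol in electronic energy between the reactant and the product, each at its lowest located minimum at B3LYP-D3(BJ)/def2-SVP in the gas phase. The second basis set brings a reaction energy that comes to -15.1 kcal/mol in electronic energy between the reactant and the product, each at its lowest located minimum at B3LYP-D3(BJ)/def2-TZVP//B3LYP-D3(BJ)/def2-SVP in the gas phase. With the second functional there is a reaction energy that comes to -19.5 kcal/mol in electronic energy between the reactant and the product, each at its lowest located minimum at PBE0-D3(BJ)/def2-SVP//B3LYP-D3(BJ)/def2-SVP in the gas phase. The third functional has a reaction energy that comes to -19.2 kcal/mol in electronic energy between the reactant and the product, each at its lowest located minimum at ωB97X-D/def2-SVP//B3LYP-D3(BJ)/def2-SVP in the gas phase. With the second basis set on the same geometries, it has a reaction energy that comes to -16.5 kcal/mol in electronic energy between the reactant and the product, each at its lowest located minimum at ωB97X-D/def2-TZVP//B3LYP-D3(BJ)/def2-SVP in the gas phase.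

Back to the barrier, each level set against the level of the optimisation, in the same order. Take the second basis set: from B3LYP-D3(BJ)/def2-SVP to B3LYP-D3(BJ)/def2-TZVP//B3LYP-D3(BJ)/def2-SVP the barrier, counted from the reactant at its lowest located minimum, moves by 0.6 kcal/mol: the two values count as about the same; both barriers are in electronic energy in the gas phase. With the second functional, from B3LYP-D3(BJ)/def2-SVP to PBE0-D3(BJ)/def2-SVP//B3LYP-D3(BJ)/def2-SVP the barrier, counted from the reactant at its lowest located minimum, rises by 4.6 kcal/mol; both barriers are in electronic energy in the gas phase. With the third functional on the original basis set, from B3LYP-D3(BJ)/def2-SVP to ωB97X-D/def2-SVP//B3LYP-D3(BJ)/def2-SVP the barrier, counted from the reactant at its lowest located minimum, rises by 7.9 kcal/mol; both barriers are in electronic energy in the gas phase. And with the third functional on the second basis set, from B3LYP-D3(BJ)/def2-SVP to ωB97X-D/def2-TZVP//B3LYP-D3(BJ)/def2-SVP the barrier, counted from the reactant at its lowest located minimum, rises by 8.1 kcal/mol; both barriers are in electronic energy in the gas phase.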